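The reactant `C[C@@H:9]1[C@H](C)[N:5]1C` is a three-membered ring made of one nitrogen and two carbons. N5 carries a methyl group and no hydrogen. C9, its neighbour in the ring, carries a methyl group and the hydrogen H9. The other ring carbon also bears a methyl group and a hydrogen, and it takes no part in the step.

Which bonds must change? The labelled reaction is `C[C@@H]1[N:5](C)[C@@H:9]1C>>C[C@@H]1[NH+:5](C)[C-:9]1C`. C9-H9 breaks and N5-H9 forms. N5 and C9 are already joined, so the three reacting atoms make a ring of three at the transition state. In the product `C[C-:9]1[C@H](C)[NH+:5]1C` the nitrogen is drawn with a positive charge and C9 with a negative one.

What would one expect from these structures alone? The forecaster reasoned that C9 is a poor place for negative charge, and it thought that the methyl group there would make the carbanion worse. It reasoned that the product separates charge with no surroundings to soften this, so the product should lie high above the reactant. The forecaster argued that the bridging hydrogen would be poorly bonded to both partners at the top, and it expected the barrier to be high for all these reasons. The transition state should then look like the product and come late. The forecaster thought that H9 would have to lift off C9 in order to reach N5, so the break should come ahead of the new bond. It expected one continuous passage with no resting place on the way.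

Two conventions are needed for following the path. For bonding, the bond orders are of Wiberg's kind, in the IAO basis and the charges are IAO charges. For energies, unless something else is named, an energy here is an electronic energy at B3LYP-D3(BJ)/def2-SVP in the gas phase, and a barrier is counted from the minimum at the reactant end of the path.

Where do the atoms stand on the reactant side of the stretch? The thing to look at is how H9 is shared between its two neighbours, and the calculation gives that at 28% of the stretch of the path in which the bonds change the electronic energy at B3LYP-D3(BJ)/def2-SVP in the gas phase is 73.8 kcal/mol above the minimum at the reactant end of the path, with N5-H9 at 1.41 Å (bond order 0.23), C9-H9 at 1.21 Å (0.69).

How high is the top? The calculation gives a barrier of 78.9 kcal/mol in electronic energy above the minimum at the reactant end of the path at B3LYP-D3(BJ)/def2-SVP in the gas phase. A second level on the same geometries gives a barrier of 76.9 kcal/mol in electronic energy above the minimum at the reactant end of the path at ωB97M-V/def2-TZVP//B3LYP-D3(BJ)/def2-SVP in the gas phase. On the height, the blind forecast of 68.0 kcal/mol for the barrier in electronic energy above the minimum at the reactant end of the path at B3LYP-D3(BJ)/def2-SVP in the gas phase came out 10.9 kcal/mol too low.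

Where on the path does that top lie? By the calculation, the transition state comes at 51% of the stretch of the path in which the bonds change. On its position, the blind forecast that the transition state would be late does not hold: judged by how far the bond changes have come, the transition state is central.

Do the two bonds change one by one? The calculation finds that C9-H9 is half changed at 45% of the stretch of the path in which the bonds change, and that N5-H9 is half changed at 47% of that stretch. On the sequence, the blind forecast that C9-H9 would change before N5-H9 along the path stays open: the calculation does not settle it.

What does the product side look like? Here the same two distances from H9 are the thing to read, and the calculation gives that at 95% of the stretch of the path in which the bonds change the electronic energy at B3LYP-D3(BJ)/def2-SVP in the gas phase is 73.0 kcal/mol above the minimum at the reactant end of the path, with N5-H9 at 1.06 Å (bond order 0.80), C9-H9 at 1.71 Å (0.11).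

Is there any pause between the two ends? On the shape of the path, the blind forecast that the path would run in one stage holds: along the path the bonds change in one stage.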